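What I read off `CC[n:5]1[n:8][c:2](-c2cccc(OC)c2)[o:9][c:3]1=O` is the groups on its ring. N5 carries an ethyl group. C2 carries a phenyl ring, and that phenyl ring has a methoxy group in the meta position, so the ring carbon bearing the methoxy group is two ring bonds away from the carbon attached to C2. C3 carries a carbonyl oxygen outside the ring. N8 and O9 carry nothing; each is simply a ring atom. The ring has five atoms, running N5, N8, C2, O9, C3 and back to N5. So C3 sits between N5 and O9, with three heteroatoms as neighbours, and C2 sits between N8 and O9, with the aryl carbon as its third neighbour.

The reaction as drawn is `CC[n:5]1[n:8][c:2](-c2cccc(OC)c2)[o:9][c:3]1=O>>CC[N-:5][N+:8]#[C:2]c1cccc(OC)c1.O=[C:3]=[O:9]`. The step drawn here, read from left to right, is a loss of carbon dioxide from a 1,3,4-oxadiazol-2(3H)-one to a nitrile imine.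

Two ring bonds break: C2-O9 and N5-C3. On one side of the ring, only O9-C3 separates them; on the other side lies the stretch from N5 through N8 to C2. Cutting both splits the ring into two fragments, so the step starts from one molecule and ends with two.

One fragment holds C3, O9 and the carbonyl oxygen. This is `O=[C:3]=[O:9]`, carbon dioxide. In it C3-O9 rises to a double bond, so C3 ends up with two double bonds to oxygen, and the carbonyl oxygen stays on C3 as drawn.

The other fragment is `CC[N-:5][N+:8]#[C:2]c1cccc(OC)c1`. Its chain runs from the ethyl group through N5 and N8 to C2, and on to the methoxyphenyl ring. N5 is drawn with a formal negative charge and N8 with a formal positive charge, so this fragment is neutral overall. C2-N8 is drawn as a triple bond in this product. The bond between N5 and N8 remains, drawn single on both sides.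

Atom by atom, C2 goes from three neighbours, N8, O9 and the aryl carbon, to two, N8 and the aryl carbon. N5 goes from the ethyl carbon, N8 and C3 to the ethyl carbon and N8. N8 has N5 and C2 as neighbours at both ends. The ethyl group stays on N5 and the methoxyphenyl ring stays on C2.

Counted from the minimum at the reactant end of the path, the energies are electronic, at B3LYP-D3(BJ)/def2-SVP in the gas phase; how far a bond has come is measured by the share made of its change in Wiberg bond order from end to end of the path. The barrier comes to 54.2 kcal/mol, the reaction energy to +42.8 kcal/mol. The saddle point has C2-O9 at 2.48 Å (bond order 0.11) and N5-C3 at 1.66 Å (bond order 0.63). The 98 steps of its class, computed alike, have a median of 69% for how far the two breaking bonds have come at the saddle point, and eight of ten lie between 68% and 70%; here it is 68% on the mean: this step lies at the lower edge of that span, within a point of its end. These steps split at their median reaction energy, +38.4 kcal/mol: the less uphill half has its saddle points at a median of 70%, the other half at 68%: 2 points apart, the less uphill half the further along, but step by step the tie is weak (a correlation of -0.44 between reaction energy and progress; short of -0.50): in this class the two halves do not part clearly; this step is of the more uphill half. Three classes, computed alike and ordered by their median reaction energies, each with that median and, behind it, the median of how far the bonds have come at its saddle points: a diimide reduction of an alkene, 231 steps: -71.4 kcal/mol, 21%; a [2+2] cycloaddition of two ketenes to a 4-alkylidene beta-lactone (the diketene type), 119 steps: -30.8 kcal/mol, 33%; this step's class, 98 steps: +38.4 kcal/mol, 69%. Over the steps of this step's class the bond in C2-O9's place is the further along at the saddle point in 99 of every 100, the one in N5-C3's place in 0; in 1 the two are level or no call can be made; in this step C2-O9 is the further along. Eight of ten or more of the steps of this step's class keep within one point of its median; allow for as much on a next step of the class.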